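Student: My notes quote several barriers for one and the same saddle point, so which one is "the barrier"?

Tutor: Look at the bonds in `C/[N+:7]([O-:1])=[CH:5]/C#N.C[C:4](C)=[N:9]C(F)(F)F>>C[N:7]1[O:1][C:4](C)(C)[N:9](C(F)(F)F)[C@H:5]1C#N`. C5-N9 and O1-C4 are the two that form. C5-N7 drops to a single bond, and N9-C4 drops to a single bond too. As drawn, from left to right, this step is a 1,3-dipolar cycloaddition of a nitrone to an imine. N7, O1, C4, N9 and C5 end up in a ring of five atoms, with the cyano group on C5, two methyl groups on C4 and the trifluoromethyl group on N9. The saddle point between the two ends is the endo one, with the trifluoromethyl group on N9 pointing to the side of N7.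

What is open? How high does that saddle point stand above the separated molecules? How does its number move when we change the kind of energy, the level of theory or the medium?

Start with the convention. Unless something else is named, an energy here is an electronic energy at ωB97M-V/def2-TZVP on geometries from B3LYP-D3(BJ)/def2-SVP in the gas phase and a barrier is counted from the separated molecules. On that footing the calculation gives a 10.8 kcal/mol barrier at ωB97M-V/def2-TZVP//B3LYP-D3(BJ)/def2-SVP in the gas phase, in electronic energy, above the separated molecules.

Now keep the saddle point and go from one kind of energy to the next. Next comes a 12.2 kcal/mol barrier at ωB97M-V/def2-TZVP//B3LYP-D3(BJ)/def2-SVP in the gas phase, in electronic energy with zero-point energy, above the separated molecules. One rung on, the same saddle point has an 11.4 kcal/mol barrier at ωB97M-V/def2-TZVP//B3LYP-D3(BJ)/def2-SVP in the gas phase, in enthalpy, above the separated molecules. Free energy is the next rung, with a 26.8 kcal/mol barrier at ωB97M-V/def2-TZVP//B3LYP-D3(BJ)/def2-SVP in the gas phase, in free energy (harmonic, 1 atm), above the separated molecules. A different treatment of the low modes brings a 26.9 kcal/mol barrier at ωB97M-V/def2-TZVP//B3LYP-D3(BJ)/def2-SVP in the gas phase, in free energy (low modes after Grimme, 1 atm), above the separated molecules. A standard state is the reference pressure or concentration at which every species in a free energy is taken to stand. Taking the reference as a concentration gives a 24.9 kcal/mol barrier at ωB97M-V/def2-TZVP//B3LYP-D3(BJ)/def2-SVP in the gas phase, in free energy (harmonic, 1 M), above the separated molecules. Its low-mode counterpart is a 25.0 kcal/mol barrier at ωB97M-V/def2-TZVP//B3LYP-D3(BJ)/def2-SVP in the gas phase, in free energy (low modes after Grimme, 1 M), above the separated molecules.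

Then hold the geometries fixed and change the level of theory alone. The barrier in electronic energy above the separated molecules in the gas phase, always with the saddle point and the minima on both sides as optimised at B3LYP-D3(BJ)/def2-SVP, comes to 7.2 kcal/mol at B3LYP-D3(BJ)/def2-SVP, 15.0 kcal/mol at B3LYP-D3(BJ)/def2-TZVP, 9.1 kcal/mol at M06-2X/6-311+G(d,p), 15.4 kcal/mol at ωB97X-D/def2-TZVP and 10.8 kcal/mol at ωB97M-V/def2-TZVP. Against the geometry's own level, from B3LYP-D3(BJ)/def2-SVP to B3LYP-D3(BJ)/def2-TZVP//B3LYP-D3(BJ)/def2-SVP the barrier, counted from the separated molecules, rises by 7.8 kcal/mol; both barriers are in electronic energy in the gas phase. The next functional on the list tells its own story: from B3LYP-D3(BJ)/def2-SVP to M06-2X/6-311+G(d,p)//B3LYP-D3(BJ)/def2-SVP the barrier, counted from the separated molecules, rises by 1.9 kcal/mol; both barriers are in electronic energy in the gas phase. For the remaining one, from B3LYP-D3(BJ)/def2-SVP to ωB97X-D/def2-TZVP//B3LYP-D3(BJ)/def2-SVP the barrier, counted from the separated molecules, rises by 8.2 kcal/mol; both barriers are in electronic energy in the gas phase.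

The last thing to vary is the surroundings of the molecules. With the first continuum, the barrier, counted from the separated molecules, rises by 3.2 kcal/mol on the way from the gas phase into a conductor-like polarizable continuum model of toluene, at B3LYP-D3(BJ)/def2-SVP, in electronic energy. With a second continuum treatment of that solvent, the barrier, counted from the separated molecules, rises by 3.5 kcal/mol on the way from the gas phase into the SMD (solvation model based on density) continuum model of toluene, at B3LYP-D3(BJ)/def2-SVP, in electronic energy. Changing the solvent, the barrier, counted from the separated molecules, rises by 6.1 kcal/mol on the way from the gas phase into a conductor-like polarizable continuum model of acetonitrile, at B3LYP-D3(BJ)/def2-SVP, in electronic energy. And with the remaining model, the barrier, counted from the separated molecules, rises by 5.8 kcal/mol on the way from the gas phase into the SMD (solvation model based on density) continuum model of acetonitrile, at B3LYP-D3(BJ)/def2-SVP, in electronic energy.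

Now to where the step leads. The step has a -6.5 kcal/mol reaction energy at B3LYP-D3(BJ)/def2-SVP in the gas phase, in electronic energy, between the minima at the two ends of the path. The path ends with a -13.0 kcal/mol reaction energy at ωB97M-V/def2-TZVP//B3LYP-D3(BJ)/def2-SVP in the gas phase, in electronic energy, between the minima at the two ends of the path.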